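`O=C1CC[N+:7](=[CH2:9])[N-:1]1.Fc1c(F)c(F)c([C:2]#[CH:3])c(F)c1F>>O=C1CC[N:7]2[CH2:9][C:2](c3c(F)c(F)c(F)c(F)c3F)=[CH:3][N:1]12`

`O=C1CC[N+:7](=[CH2:9])[N-:1]1.Brc1ccc([C:2]#[CH:3])cc1>>O=C1CC[N:7]2[CH2:9][C:2](c3ccc(Br)cc3)=[CH:3][N:1]12`

Taken from left to right as drawn, each of the two reactions is a 1,3-dipolar cycloaddition of an azomethine imine to an alkyne.

Common to the pentafluorophenyl member and the 4-bromophenyl member is the azomethine imine on the left-hand side: a five-membered ring of N1, N7, two methylene carbons and a carbonyl carbon, with N1 bonded to the carbonyl carbon and carrying the formal negative charge, and N7 carrying the formal positive charge and a double bond to the exocyclic methylene carbon C9. The other reactant in each member is an alkyne whose C3 bears a hydrogen and whose C2 bears an aryl group. On the right-hand side of each reaction stands one molecule with no formal charges, in which a new five-membered ring of N1, C3, C2, C9 and N7 shares N1 and N7 with the ring of the left-hand side. The right-hand side has two bonds that the left-hand side lacks: C9-C2 and N1-C3 form. C9-N7 drops to a single bond. C2-C3, a triple bond on the left, is a double bond on the right. The one group that is changed sits on C2, an atom whose bonds change, on both sides: on an alkyne carbon at the left, on a ring carbon of the new double bond at the right. In the pentafluorophenyl member it is a phenyl ring with fluorine on all five free ring positions; in the 4-bromophenyl member it is a phenyl ring with one bromine, opposite the ring carbon bonded to C2.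

Structures are not part of the comparison: reactants and products are those optimised at B3LYP-D3(BJ)/def2-SVP for both levels; the four reaction energies are electronic energies, computed for the gas phase; one definition serves both members: right-hand side less left-hand side, taken between the separate, relaxed molecules of the two sides; a difference of 1.0 kcal/mol or less is too close to call; above that, the lower reaction energy is the more negative or less positive one.

Taken at B3LYP/def2-SVP, the reaction energy is -57.0 kcal/mol in the pentafluorophenyl member's case and -55.0 kcal/mol in the 4-bromophenyl member's: a difference of 2.0 kcal/mol, and the pentafluorophenyl member lies lower.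

For the reaction energy at B3LYP-D3(BJ)/def2-SVP the calculation returns -64.4 kcal/mol for the pentafluorophenyl member and -62.3 kcal/mol for the 4-bromophenyl member, so that the pentafluorophenyl member lies 2.1 kcal/mol lower.

The difference, the 4-bromophenyl member's reaction energy less the pentafluorophenyl member's, is itself a reaction energy: that of a formal exchange, the 4-bromophenyl member's reaction run forwards and the pentafluorophenyl member's run backwards.

The pentafluorophenyl member's reaction energy shifts by -7.4 kcal/mol between B3LYP/def2-SVP and B3LYP-D3(BJ)/def2-SVP; the 4-bromophenyl member's shifts by -7.3 kcal/mol; the difference reads +2.0 kcal/mol at B3LYP/def2-SVP and +2.1 kcal/mol at B3LYP-D3(BJ)/def2-SVP and so changes by 0.1 kcal/mol.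

In this class, where 263 pairs of 257 reactions are counted, the median shift of a reaction energy is 7.6 kcal/mol in size, the median change of a difference 0.6 kcal/mol; eight in ten differences change by 0.9 kcal/mol or less; a lower member is named at B3LYP/def2-SVP in 214 pairs; at B3LYP-D3(BJ)/def2-SVP that member stays lower in 193, gives way in none, and the call is too close in 21; this pair was itself counted for the class.

For one more pair from the class, carry the difference at B3LYP/def2-SVP over unchanged; eight times out of ten the difference at B3LYP-D3(BJ)/def2-SVP lies within 0.9 kcal/mol of that; the ranking is kept in 193 of 214 ranked pairs; a difference changes by 0.6 kcal/mol in the median, a reaction energy on its own shifts by 7.6 kcal/mol: at least twice as much; what is measured is the change of level, not the error of either level.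

This pair's own difference changes by 0.1 kcal/mol between the two settings, within the rule's 0.9 kcal/mol; the ranking is the same both times: the pentafluorophenyl member lies lower at B3LYP/def2-SVP and at B3LYP-D3(BJ)/def2-SVP.

How often such an estimate holds was counted on some computed cases of the class; for further cases it may hold less often.

The reaction energies are better taken from ωB97M-V/def2-TZVP, which on the same geometries gives -60.8 kcal/mol for the pentafluorophenyl member and -59.3 kcal/mol for the 4-bromophenyl member.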